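Question: for the rearrangement `c1coc([C:5]([O:8][CH2:2][CH:1]=[CH2:9])=[CH2:7])n1>>c1coc([C:5](=[O:8])[CH2:7][CH2:9][CH:1]=[CH2:2])n1`, how high is the barrier at each of three levels of theory, when all three use the same optimised structures?

Answer. At the saddle point the reacting atoms form a ring of six atoms, C5, O8, C2, C1, C9 and C7, in a chair shape. Every bond that changes lies in this ring. In the reactant `[CH2:9]=[CH:1][CH2:2][O:8][C:5](=[CH2:7])c1ncco1` the oxygen O8 links the vinyl carbon C5, which also carries the oxazole ring, to the allyl methylene C2. C7 is the methylene end of the enol ether, and C9 is the methylene end of the allyl group. One bond, C7-C9, forms. One bond, O8-C2, breaks. C5-O8 rises to a double bond, and C2-C1 rises to a double bond as well. C7-C5 drops to a single bond, and C1-C9 drops to a single bond. The product `[CH2:2]=[CH:1][CH2:9][CH2:7][C:5](=[O:8])c1ncco1` is thus a ketone whose carbonyl carbon C5 still bears the oxazole ring, while the chain ends in the new alkene between C1 and C2.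

The saddle point and the minima on both sides were optimised at B3LYP-D3(BJ)/def2-SVP in the gas phase; every other level enters as a single point on those structures. Three things are open. How high is the barrier at the level of the geometries? What do the two other levels give for it? What share of it belongs to the dispersion term?

A convention comes before the energies: unless something else is named, an energy here is an electronic energy at B3LYP-D3(BJ)/def2-SVP in the gas phase, and a barrier is counted from the reactant at its lowest located minimum.

For the climb from `C=CCOC(=C)c1ncco1` to the chair saddle point, the barrier in electronic energy above the reactant at its lowest located minimum in the gas phase, always with the saddle point and the minima on both sides as optimised at B3LYP-D3(BJ)/def2-SVP, comes to 24.4 kcal/mol at B3LYP-D3(BJ)/def2-SVP, 27.8 kcal/mol at B3LYP/def2-SVP and 25.2 kcal/mol at PBE0-D3(BJ)/def2-TZVP.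

The reaction energy is a separate matter. At the level of the geometries the calculation finds a -18.8 kcal/mol reaction energy in electronic energy between the separate, relaxed molecules of the two sides at B3LYP-D3(BJ)/def2-SVP in the gas phase. Next comes a -17.2 kcal/mol reaction energy in electronic energy between the separate, relaxed molecules of the two sides at B3LYP/def2-SVP//B3LYP-D3(BJ)/def2-SVP in the gas phase. The third level yields a -19.6 kcal/mol reaction energy in electronic energy between the separate, relaxed molecules of the two sides at PBE0-D3(BJ)/def2-TZVP//B3LYP-D3(BJ)/def2-SVP in the gas phase.

Now the shifts in the barrier. On the dispersion term, at B3LYP-D3(BJ)/def2-SVP, in electronic energy, the D3(BJ) dispersion term lowers the barrier, counted from the reactant at its lowest located minimum, by 3.4 kcal/mol. As for the third level, in electronic energy in the gas phase, the change from B3LYP-D3(BJ)/def2-SVP to PBE0-D3(BJ)/def2-TZVP//B3LYP-D3(BJ)/def2-SVP moves the barrier, counted from the reactant at its lowest located minimum, by 0.8 kcal/mol, which counts as about the same.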